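Start with `C[CH:4]([N:5]=O)[O:2][C:8](N)=O` and nothing but the drawing. The forecaster thought at once of a nitroso group changing places. You can read the bookkeeping off the structures yourself. C4 carries a methyl group, the nitroso nitrogen N5 and the oxygen O2, and O2 is tied to the carbamate carbon C8. On the other side of the arrow stand `C[CH:4]=[O:2]` and `N[C:8](=O)[N:5]=O`. C8-N5 forms, C8-O2 breaks, C4-N5 breaks, and C4-O2 rises to a double bond. At the transition state the reacting atoms form a ring of four atoms.

What did the forecaster make of that ring? The forecaster reasoned that four atoms would give poor orbital overlap and could not spread the bonding changes comfortably. It reasoned that N5 would be nucleophilic enough to attack C8, and that the amino group and the methyl group should steady any developing charge. The forecaster mistakenly judged the bond from carbon to a nitroso nitrogen to be no weak one, when such bonds are in fact notably weak, and its guessed barrier would reflect both the help and the hindrance. For the geometry, C4-N5 was expected to be clearly stretched at the saddle point. The new C8-N5 contact was expected to be partly made and somewhat tighter than the breaking one, since N5 should reach C8 before the old bond is gone. The forecaster pictured reactant-like and product-like features in balance, so it expected a central transition state.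

Now to the optimised structures, beginning with the geometry. How close has N5 come to C8? The saddle point has C8-N5 at 1.81 Å at the transition state, on the way to C8-N5 at 1.53 Å at the product end of the path. The blind forecast of 1.85 Å for C8-N5 at the transition state was 0.04 Å too long, which counts as a hit. And the bond that holds N5 to its old carbon? The calculation starts from C4-N5 at 1.51 Å at the reactant end of the path and finds C4-N5 at 1.55 Å at the transition state. On this length, the forecast of 2.05 Å for C4-N5 was 0.50 Å too long. The third bond of the set goes from C8-O2 at 1.37 Å at the reactant end of the path to C8-O2 at 1.90 Å at the transition state.

Lengths are one measure; you also want to know how much bonding is left. A word on terms: by bond order is meant the Wiberg bond order in the IAO basis, by charge the IAO charge, at B3LYP-D3(BJ)/def2-SVP. Counted that way, C8-N5 has made 53% of its change in bond order at the transition state, and C8-O2 has made 67% of its change in bond order. For the old bond of the nitroso group, C4-N5 has made 14% of its change in bond order. The motion across the saddle point belongs to a single imaginary frequency of 338i cm-1, and of the stretching of the three forming and breaking bonds in the imaginary mode, C4-N5 makes up 1%. As for the course of the whole event, the path runs in two stages through a single transition state, with no minimum between them. Where does that leave the saddle point overall? In the calculation, on average the three forming and breaking bonds stand at 45% of their change in bond order at the transition state. The blind forecast that the transition state would be central holds: the saddle point is central.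

What remains is the height of the climb. The convention comes once: unless something else is named, an energy here is an electronic energy at ωB97M-V/def2-TZVP on geometries from B3LYP-D3(BJ)/def2-SVP in the gas phase, and a barrier is counted from the minimum at the reactant end of the path. Between its ends the step shows a reaction energy of 22.4 kcal/mol in electronic energy between the minima at the two ends of the path at ωB97M-V/def2-TZVP//B3LYP-D3(BJ)/def2-SVP in the gas phase. Two other functionals can be heard: there is a barrier of 46.3 kcal/mol in electronic energy above the minimum at the reactant end of the path at B3LYP-D3(BJ)/def2-SVP in the gas phase, and there is a barrier of 53.6 kcal/mol in electronic energy above the minimum at the reactant end of the path at M06-2X/def2-TZVP//B3LYP-D3(BJ)/def2-SVP in the gas phase. The reference treatment yields a barrier of 51.4 kcal/mol in electronic energy above the minimum at the reactant end of the path at ωB97M-V/def2-TZVP//B3LYP-D3(BJ)/def2-SVP in the gas phase. Here the blind forecast of 40.0 kcal/mol for the barrier in electronic energy above the minimum at the reactant end of the path at ωB97M-V/def2-TZVP//B3LYP-D3(BJ)/def2-SVP in the gas phase was 11.4 kcal/mol too low.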